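`CC[C:9]#[N+:2][CH2-:6].C/[CH:4]=[CH:1]\C(F)(F)F>>CC[C:9]1=[N:2][CH2:6][C@H:4](C)[C@@H:1]1C(F)(F)F`

`CC[C:9]#[N+:2][CH2-:6].C/[CH:4]=[CH:1]\CC#N>>CC[C:9]1=[N:2][CH2:6][C@@H:4](C)[C@H:1]1CC#N`

Read from left to right, both reactions drawn here are of one class: each is a 1,3-dipolar cycloaddition of a nitrile ylide to an alkene.

The trifluoromethyl member and the cyanomethyl member start from one and the same ylide, and the same atoms react in each. In that molecule C9 carries an ethyl group and a triple bond to N2, which holds the positive charge; N2 is bonded to C6, a methylene end with the negative charge. The partner in each reaction is an alkene with a double bond between C1 and C4, and C4 carries a methyl group. For both members the ylide adds across that double bond: C9-C1 forms and C6-C4 forms. No bond breaks as drawn, and C1-C4 drops to a single bond. The one group that is changed stands on C1, an atom that gains a bond: in the trifluoromethyl member it is a carbon with three fluorines, in the cyanomethyl member a methylene carrying a cyano group. Each product is a neutral five-membered ring of C9, N2, C6, C4 and C1, with a carbon-nitrogen double bond at C9. The ethyl group stays on C9, the methyl group on C4 and the changed group on C1.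

All barriers here are electronic energies in the gas phase; no structure is optimised anew for either level: the geometries are those of B3LYP-D3(BJ)/def2-SVP; no lower barrier is named where the two lie within 1.0 kcal/mol; either member's barrier starts from the separated molecules.

The trifluoromethyl member's barrier stands at 2.0 kcal/mol and the cyanomethyl member's at 4.5 kcal/mol at M06-2X/def2-TZVP; the gap is 2.5 kcal/mol, and the lower barrier is the trifluoromethyl member's.

At ωB97M-V/def2-TZVP the barrier is 2.0 kcal/mol for the trifluoromethyl member and 4.5 kcal/mol for the cyanomethyl member; the trifluoromethyl member's is the lower by 2.5 kcal/mol.

Between M06-2X/def2-TZVP and ωB97M-V/def2-TZVP the two barriers move by 0.0 kcal/mol (the trifluoromethyl member) and 0.0 kcal/mol (the cyanomethyl member): taken as the cyanomethyl member's barrier less the trifluoromethyl member's, the gap is +2.5 kcal/mol before the change and after, the same to the tenth.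

Taking the counted pairs of the class together, 72 pairs of 93 reactions, the median size of a barrier's move is 0.3 kcal/mol, that of a gap's move 0.2 kcal/mol; 0.4 kcal/mol or less is the move of eight gaps in ten; of the 62 pairs whose gap is called at M06-2X/def2-TZVP, the order at ωB97M-V/def2-TZVP is the same in 59, the reverse in none and too close to call in 3; this pair is among those counted.

Should a further pair of this class come up, the gap at M06-2X/def2-TZVP stands for the gap at ωB97M-V/def2-TZVP, give or take 0.4 kcal/mol in eight cases of ten; a single barrier moves further, though by less than twice as much: 0.3 kcal/mol in the median against 0.2 kcal/mol; the 0.4 kcal/mol comes from the spread of the gaps' moves and says nothing of the error of either level.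

This pair's own move of the gap, 0.0 kcal/mol, lies within the 0.4 kcal/mol that covers eight cases of ten; and the order stands: the lower barrier is the trifluoromethyl member's at M06-2X/def2-TZVP and at ωB97M-V/def2-TZVP.

How often such an estimate holds was counted on some computed cases of the class; for further cases it may hold less often.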